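The 3-methoxyphenyl member is drawn as `COc1cccc(CC[S@@H+:7][SiH2-:6])c1>>COc1cccc(CC[S:7][SiH3:6])c1`, and the 4-fluorophenyl member as `Fc1ccc(CC[S@@H+:7][SiH2-:6])cc1>>Fc1ccc(CC[S:7][SiH3:6])cc1`. The two reactions shown share their class: either one, taken from left to right as drawn, is a shift of a hydrogen from sulfur to silicon in the Lewis adduct of a silylene with a single thiol molecule, the second half of the insertion into the S-H bond, computed in the gas phase.

The single change between the two members is one group on the phenyl ring: the 3-methoxyphenyl member carries a methoxy group meta to the two-carbon chain, and the 4-fluorophenyl member carries a fluorine atom para to that chain. On the left-hand side of each reaction stands an adduct in which sulfur atom S7 bears the chain, the hydrogen H7 and the silicon atom Si6. S7 is drawn with a positive formal charge, and Si6, which holds two other hydrogens, with a negative one. On the right-hand side stands an uncharged molecule in which S7 bears the chain and Si6, and Si6 holds three hydrogens. For both members, the right-hand side has one new bond, Si6-H7, and the bond S7-H7 is lost. The changed group stands on neither S7 nor Si6, nor on an atom next to either. On each side of each reaction it is attached to a ring carbon, and two methylene carbons separate the ring from S7.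

Lower means more negative or less positive, and a lower member is named only where the two differ by more than 1.0 kcal/mol; one definition serves both members: right-hand side less left-hand side, taken between the reactant and the product, each at its lowest located minimum; neither the kind of energy nor the level changes: each number is an electronic reaction energy at B3LYP-D3(BJ)/def2-SVP; the four numbers rest on the structures optimised in the gas phase. In the gas phase the reaction energy of the 3-methoxyphenyl member is -43.9 kcal/mol and that of the 4-fluorophenyl member -42.4 kcal/mol; the difference comes to 1.5 kcal/mol, and the lower value belongs to the 3-methoxyphenyl member. In a conductor-like polarizable continuum model of acetonitrile the 3-methoxyphenyl member shows a reaction energy of -39.6 kcal/mol, the 4-fluorophenyl member one of -38.7 kcal/mol; neither is named as the lower, since 0.9 kcal/mol is too close to call. Run the 4-fluorophenyl member's reaction forwards and the 3-methoxyphenyl member's backwards, on paper: the energy of that exchange is the 4-fluorophenyl member's reaction energy less the 3-methoxyphenyl member's. As the medium changes, the 3-methoxyphenyl member's reaction energy shifts by +4.3 kcal/mol, the 4-fluorophenyl member's by +3.7 kcal/mol; with its sign, the difference is +1.5 kcal/mol before and +0.9 kcal/mol after the change, 0.6 kcal/mol apart. For this class the count runs over 123 pairs, which draw on 117 reactions: the median shift of a reaction energy is 4.3 kcal/mol in size, the median change of a difference 0.5 kcal/mol; eight in ten differences change by 0.9 kcal/mol or less; ranking is possible in the gas phase for 60 pairs: in the conductor-like model of acetonitrile the ranking comes out the same in 38, opposite in none, too close to call in 22; this pair was itself counted for the class. Given a further pair from this class, take the difference in the conductor-like model of acetonitrile to be its value in the gas phase: within 0.9 kcal/mol of that value eight times out of ten; of the 60 ranked pairs the ranking survives in 38; for a single reaction energy the median shift is 4.3 kcal/mol: at least twice a difference's 0.5 kcal/mol; what is measured is the change of medium, not the error of the continuum model. Carried over unchanged, this pair's difference would be off by 0.6 kcal/mol, within the 0.9 kcal/mol allowed; the 3-methoxyphenyl member lies lower in the gas phase, while in the conductor-like model of acetonitrile no lower member can be named.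

How often such an estimate holds was counted on some computed cases of the class; for further cases it may hold less often.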